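Two molecules stand on the left of the drawing, each with an oxygen group on a reacting atom: `O[CH:9]=[CH2:1].CC[CH:4]=O>>CC[C:4](=O)[CH2:1][CH2:9]O`. The steps classed with this one are steps that start from two molecules, taken from a public data set and computed anew; they share one pattern of bonds with it: a carbon-carbon bond forms, a carbon-hydrogen bond forms, a carbon-hydrogen bond breaks and a carbon-carbon double bond becomes a single bond. The sorting looks at the changing bonds and at which of them share an atom, at nothing beyond in the molecules; the members hold up to 10 non-hydrogen atoms.

What is the alkene partner, and what does each of its reacting atoms bear? `[CH2:1]=[CH:9]O` is vinyl alcohol. Its C9 bears the hydroxyl group and one hydrogen. A double bond joins C9 to C1, a methylene end with two hydrogens and no other group.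

What does the second molecule bring? `CC[CH:4]=O` is propanal. Its aldehyde carbon C4 bears the carbonyl oxygen, an ethyl group and H4, the one hydrogen on that carbon.

Which bonds change between these atoms? The C4-H4 bond breaks, and a new C9-H4 bond forms. A new carbon-carbon bond, C1-C4, forms between the two molecules. C9-C1 drops to a single bond.

Which atoms make up the ring at the saddle point? The reacting atoms C1, C4, H4 and C9 form a ring of four atoms there.

What is new in the product? `CC[C:4](=O)[CH2:1][CH2:9]O` is one open chain, joined through C1-C4. C4 is now a ketone carbon bearing the ethyl group, the carbonyl oxygen and C1. C1 is a methylene link between C4 and C9, and C9 now bears the former H4 beside its hydroxyl group and its own hydrogen.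

B3LYP-D3(BJ)/def2-SVP for energies, geometries and harmonic frequencies alike, ideal gases at 298.15 K and 1 atm each; in this class two molecules meet at the saddle point, and barriers count from the separated molecules. Three terms lead from the electronic barrier to the free energy of activation: zero-point energy, thermal enthalpy, and minus the temperature times the entropy, each as a change. This step has an electronic barrier of 48.0 kcal/mol; in free energy it stands at 60.6 kcal/mol: a correction of +12.6 kcal/mol. At the saddle point the two partners travel and tumble as one body; the free motion that is lost shows in the entropy term, +13.2 kcal/mol by itself. The class is counted over 72 steps: their median correction is +12.5 kcal/mol, and four in five of them fall between +10.0 kcal/mol and +14.5 kcal/mol; the step told here lies inside that range. With only the electronic barrier of a further step in hand: add 12.5 kcal/mol, keep 2.5 kcal/mol as margin; at least four of five counted steps lay inside. On this step the rule predicts 60.5 kcal/mol, the calculation finds 60.6 kcal/mol, 0.1 kcal/mol away, inside the margin.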